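Start with what is on the page. The imine `C/N=C/C1OCCO1` has a methyl group on its nitrogen and a dioxolane ring on its carbon. Its partner in the hydrogen member is the diene `C=CC=C`, with only hydrogens on its two end carbons. Drawn with atom labels, the reaction is `[CH2:6]=[CH:4][CH:7]=[CH2:8].C/[N:1]=[CH:5]/C1OCCO1>>C[N:1]1[CH2:8][CH:7]=[CH:4][CH2:6][C@@H:5]1C1OCCO1`. Two new bonds form, C6-C5 and C8-N1, and a six-membered ring closes. The methyl member uses the diene `[CH2:6]=[CH:4]/[CH:7]=[CH:8]/C` instead, where a methyl group replaces one hydrogen on C8. The imine stays the same. The new group sits directly on a reacting atom, the carbon that closes onto N1.

What should a methyl group there do to the barrier? The forecaster reasoned that a methyl at the end of the diene would make that end a better donor, which is probably mistaken, as such a methyl usually makes the far end, here C6, the better donor. The forecaster argued from its premise that the methyl would help the new bond to nitrogen. It also expected some added attractive contact between the methyl group and the imine. The forecaster assumed a real price for bringing that methyl onto a nitrogen that already bears a methyl of its own. The forecaster concluded that the gain would outweigh the price. It guessed that the methyl member would have the lower barrier by a stated amount.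

Unless something else is named, an energy here is an electronic energy at ωB97M-V/def2-TZVP on geometries from B3LYP-D3(BJ)/def2-SVP in the gas phase and a barrier is counted from the separated molecules. The blind forecast that the methyl member would have the lower barrier holds: the barrier in electronic energy above the separated molecules at ωB97M-V/def2-TZVP//B3LYP-D3(BJ)/def2-SVP in the gas phase for the methyl member, 19.7 kcal/mol, is lower than that for the hydrogen member, 21.6 kcal/mol. In the calculation, the barrier in electronic energy above the separated molecules at ωB97M-V/def2-TZVP//B3LYP-D3(BJ)/def2-SVP in the gas phase of the methyl member lies 1.9 kcal/mol below that of the hydrogen member. On the size of that gap, the blind forecast of 1.2 kcal/mol for the gap by which the methyl member would lie below the other, both barriers taken in electronic energy above the separated molecules at ωB97M-V/def2-TZVP//B3LYP-D3(BJ)/def2-SVP in the gas phase, came out 0.7 kcal/mol too small, which counts as a hit.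

Now the transition states themselves. Bond orders are Wiberg bond orders in the IAO basis and charges are IAO charges, at B3LYP-D3(BJ)/def2-SVP. The transition state is early in both members.

The methyl group stands on C8. The bond to ask about next is C8-N1. C8-N1 at the transition state of the methyl member, 2.09 Å, is longer than that bond at the transition state of the hydrogen member, 2.05 Å. At the other end of the diene, C6 meets the imine carbon C5. C6-C5 at the transition state of the hydrogen member, 2.28 Å, is longer than that bond at the transition state of the methyl member, 2.22 Å. How do the two new bonds stand to each other in the methyl member? At the transition state of the methyl member, C8-N1 and C6-C5 are about equally far along.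

Next come the charges. On the carbon where the two members differ, the charge on C8 at the transition state of the methyl member, -0.02 e, is more positive than that at the transition state of the hydrogen member, -0.18 e. At its partner atom, the charge on N1 at the transition state of the methyl member, -0.28 e, is more negative than that at the transition state of the hydrogen member, -0.25 e. At the other pair of reacting atoms, the two members are about the same in the charge on C6 and the charge on C5, all at the transition state.

The step ends in the ring products. The reaction energy in electronic energy between the separate, relaxed molecules of the two sides at ωB97M-V/def2-TZVP//B3LYP-D3(BJ)/def2-SVP in the gas phase for the methyl member, -34.2 kcal/mol, is higher than that for the hydrogen member, -35.5 kcal/mol.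

Does the barrier go with the C6-C5 distance at the transition state?

In this pair the lower barrier in electronic energy above the separated molecules at ωB97M-V/def2-TZVP//B3LYP-D3(BJ)/def2-SVP in the gas phase goes with the shorter C6-C5 distance at the transition state.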